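On seeing the two hydrocarbons, the forecaster thought of an ene reaction running through one cyclic array, with no intermediate expected. The forecaster reasoned that neither molecule carries a group that would activate it, so the barrier should be high. It reasoned that the methyl group on the alkyne would help only slightly. For the hydrogen in flight, the forecaster pictured a position roughly midway between the carbon that gives it up and the carbon that receives it. The breaking bond to hydrogen was expected to be slightly shorter than the forming one, because the forecaster thought that the new carbon-carbon bond would trail the motion of the hydrogen. The forecaster argued that the exothermic balance would pull the saddle point toward the reactants, but that the high intrinsic barrier of such a cyclic process should keep the transfer balanced. The transition state was therefore expected to be central.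

What has to be known before any of this can be tested? The names of the parts: partner A is `[CH2:6]=[CH:9][CH3:2]`, which bears H2, C2, C6 and C9, and partner B is `[CH:5]#[C:3]C`, which bears C3 and C5. The whole step is `C[C:3]#[CH:5].[CH3:2][CH:9]=[CH2:6]>>C[C:3](=[CH2:5])[CH2:6][CH:9]=[CH2:2]`. As drawn, H2-C5 forms, C6-C3 forms and C2-H2 breaks. The reacting atoms form a ring of six atoms at the saddle point.

Where is the hydrogen at the top of the path? On the side of the carbon that receives it, the optimised saddle point has H2-C5 at 1.49 Å at the transition state, against H2-C5 at 1.09 Å at the product end of the path. On this length, the blind forecast of 1.42 Å for H2-C5 at the transition state is 0.07 Å shorter than the calculated value and counts as a hit. And on the side of the carbon that lets it go? That bond starts with C2-H2 at 1.10 Å at the reactant end of the path and is found with C2-H2 at 1.29 Å at the transition state. The forecast of 1.38 Å for C2-H2 is 0.09 Å longer than the calculated value and counts as a hit. The carbon-carbon contact completes the ring, with C6-C3 at 2.20 Å.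

Lengths alone do not tell how much bonding has changed, and a measure must be fixed for that: bond orders are Wiberg bond orders in the IAO basis and charges are IAO charges. By that measure, H2-C5 has made 37% of its change in bond order at the transition state. Next to it, C6-C3 has made 35% of its change in bond order, and C2-H2 has made 40% of its change in bond order. How evenly do the three move? The calculation assigns a synchronicity of 0.96 at the transition state, and at the transition state, H2-C5, C6-C3 and C2-H2 are about equally far along. As to where the saddle point lies along the path, the blind forecast that the transition state would be central does not hold: this is an early transition state.

How high is the top? An energy means nothing until its convention is fixed: energies are given in electronic energy at B3LYP-D3(BJ)/def2-SVP in the gas phase, unless something else is named, and a barrier is counted from the complex of the two partners. What does the choice of method do to the height? On the same geometry, one further method yields a barrier in electronic energy above the complex of the two partners at M06-2X/def2-TZVP//B3LYP-D3(BJ)/def2-SVP in the gas phase that comes to 38.0 kcal/mol. Another returns a barrier in electronic energy above the complex of the two partners at ωB97M-V/def2-TZVP//B3LYP-D3(BJ)/def2-SVP in the gas phase that comes to 38.5 kcal/mol. At the level of the geometry itself, the climb comes out as a barrier in electronic energy above the complex of the two partners at B3LYP-D3(BJ)/def2-SVP in the gas phase that comes to 31.9 kcal/mol. Set against this number, the blind forecast of 32.0 kcal/mol for the barrier in electronic energy above the complex of the two partners at B3LYP-D3(BJ)/def2-SVP in the gas phase lies 0.1 kcal/mol over the calculated value and counts as a hit.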